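Two molecules stand on the left of the arrow and one on the right: `c1ccc(cc1)/[CH:1]=[CH:5]/S(=O)(=O)NC(c1sc(cc1)Cl)=O.[cH:6]1o[cH:9][cH:2][cH:4]1>>Clc1ccc(C(NS(=O)([C@@H:5]2[C@@H:6]3[CH:4]=[CH:2][C@@H:9](O3)[C@H:1]2c2ccccc2)=O)=O)s1`. The substrate holds the alkene C5-C1, with a sulfonyl group on C5 and a phenyl ring on C1. The sulfonyl group is joined through nitrogen to a carbonyl group, and that carbonyl group sits on a chlorine-bearing thiophene ring. The furan has its oxygen between C9 and C6. In the product, C1-C9 and C5-C6 are new bonds, the oxygen bridges C9 and C6, and C2-C4 turns into a double bond, while C5-C1, C9-C2 and C4-C6 drop to single bonds. The drawing shows a Diels-Alder reaction.

What has to be known about this step? How high is the barrier, and how long are C1-C9 and C5-C6 at the saddle? The forecaster had the drawings, the changing bonds, the method and the questions, and no number. The forecaster reasoned that electron density would flow from the furan into the alkene. It argued that the sulfonyl group would polarise the alkene and make C1 the electrophilic end. The forecaster expected C1-C9 to be the shorter of the new bonds at the transition state, and it expected C5-C6 to be the longer one. It thought the phenyl group on C1 should temper the difference. On the barrier, the forecaster reasoned that the furan would have to give up the stabilisation of its ring. It argued that the alkene would lose its conjugation with the phenyl ring. Against these costs, it reasoned that the sulfonyl group would lower the acceptor orbital. It assumed that dispersion would lower the electronic energy, and it reasoned that such a barrier would carry no entropy penalty. From these factors it guessed a figure for the barrier, and it guessed a length for each new bond.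

Which numbers can test all this? Both geometries and energies are those of a neural network potential, OrbMol v2. The potential approximates ωB97M-V with def2-TZVPD. A small network trained on similar steps at the potential's target DFT level corrected geometries and energies alike. Gas-phase electronic energy is meant, counted from the separate molecules. What does the overall step release or cost? The calculation yields an energy change of -13.4 kcal/mol between the isolated, relaxed molecules of the two sides. And how high is the saddle point? The optimised structure carries a barrier of 16.9 kcal/mol. The blind forecast of 17.0 kcal/mol for the barrier lies 0.1 kcal/mol over the calculated value. The barrier rests on a single starting conformer.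

What must be asked of the bonds? The charges and the Wiberg bond orders were computed with GFN2-xTB. The alkene bond appears as C5-C1 with a bond order of 1.42 in the transition state. The furan ring contributes C9-C2 with a bond order of 1.31, C2-C4 with a bond order of 1.55 and C4-C6 with a bond order of 1.31. The new bonds appear as C1-C9 with a bond order of 0.38 and C5-C6 with a bond order of 0.35. What scale do the distances need? The product supplies it with C1-C9 at 1.57 Å at the path's end and a C5-C6 distance of 1.57 Å at the path's product end. How long is the bond at the phenyl-bearing carbon in the saddle-point geometry? The optimised structure has C1-C9 measuring 2.08 Å at the saddle. The guess of 2.10 Å for C1-C9 is 0.02 Å longer than the calculated value. And the bond at the sulfonyl-bearing carbon? The same structure has C5-C6 measuring 2.15 Å at the saddle. The guess of 2.35 Å for C5-C6 is 0.20 Å longer than the calculated value. The sulfonyl group on the alkene lies under the diene (endo), and the other approach is not told here.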